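`O=C(C(F)(F)F)[C:5]#[N+:3][S-:4].C1C[C:1](=[O:6])CCO1`

Notes to self on this one, reading the drawing carefully. On the left stands a chain of three atoms, C5, N3 and S4. C5 is triple-bonded to N3 and also carries a carbonyl group, and that carbonyl carbon bears the trifluoromethyl group. N3 has the formal plus charge and S4, at the far end of the chain, has the formal minus charge. The other partner is a six-membered ring with one ring oxygen and one carbonyl group, the carbonyl carbon standing opposite the ring oxygen. In that group C1 is the carbon and O6 the oxygen, and C1 has a methylene group on each side.

The whole thing as drawn: `O=C(C(F)(F)F)[C:5]#[N+:3][S-:4].C1C[C:1](=[O:6])CCO1>>O=C(C(F)(F)F)[C:5]1=[N:3][S:4][C:1]2(CCOCC2)[O:6]1`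

The step drawn here, read from left to right, is a 1,3-dipolar cycloaddition of a nitrile sulfide to a carbonyl group.

Two bonds form, C5-O6 and S4-C1. O6-C1 drops to a single bond. C5-N3 is drawn triple on the left and double on the right. N3 and S4 stay joined, and the formal charges are gone on the right. C1 ends up with four single bonds: to O6, to S4 and to its two methylene neighbours. The trifluoromethyl carbonyl group stays on C5 throughout the drawing. The product as drawn holds a five-membered ring that shares one carbon with the six-membered ring.

Some conventions for the numbers. What follows is electronic energy at B3LYP-D3(BJ)/def2-SVP in the gas phase wherever nothing else is named, with each barrier counted from the complex of the two partners. The bond orders are of Wiberg's kind, in the IAO basis.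

Where does the transition state lie? The transition state comes at 37% of the stretch of the path in which the bonds change. The pair to look at there is C5-O6 and S4-C1, the two bonds drawn as new. At 37% of the stretch of the path in which the bonds change the electronic energy at B3LYP-D3(BJ)/def2-SVP in the gas phase is 14.5 kcal/mol above the complex of the two partners, with C5-O6 at 1.89 Å (bond order 0.35), S4-C1 at 2.79 Å (0.23).

How high is the climb? The calculation finds a barrier in electronic energy above the complex of the two partners at B3LYP-D3(BJ)/def2-SVP in the gas phase that comes to 14.5 kcal/mol. Beside it stands a barrier in electronic energy above the complex of the two partners at ωB97M-V/def2-TZVP//B3LYP-D3(BJ)/def2-SVP in the gas phase that comes to 15.5 kcal/mol. The path runs in one stage.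

How far have the two forming bonds got at the transition state? The two forming bonds have made 29% of their change in bond order at the transition state, on average: by that measure (under 40% early, over 60% late) it is early; where it lies on the way, in per cent of the stretch, is another measure.

Now the same pair, C5-O6 and S4-C1, towards the product side of the path. At 98% of the stretch of the path in which the bonds change the electronic energy at B3LYP-D3(BJ)/def2-SVP in the gas phase is 15.6 kcal/mol below the complex of the two partners, with C5-O6 at 1.37 Å (bond order 1.01), S4-C1 at 2.07 Å (0.83).

At 98% of that stretch the path is not yet at its end: the energy there lies 7.7 kcal/mol above the minimum at the product end of the path. Between the two ends the calculation has a reaction energy in electronic energy between the minima at the two ends of the path at B3LYP-D3(BJ)/def2-SVP in the gas phase that comes to -23.3 kcal/mol. This step's reaction energy is better taken from ωB97M-V/def2-TZVP, which on the same geometries gives -34.6 kcal/mol.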